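In `C[C:9](/[CH:5]=[N:8]/c1ccco1)=[N+:2]=[N-:4]>>C[c:9]1[cH:5][n:8](-c2ccco2)[n:4][n:2]1`, which bonds have to be made and broken between the labelled atoms, and how high is the barrier of this step?

As drawn, from left to right, this step is a ring closure of an alpha-diazoimine to a 1,2,3-triazole.

N8-N4 is the one bond that has to be made, and no bond is drawn as broken outright. This new bond joins the imine nitrogen N8 to the terminal nitrogen N4 of the diazo group. In the open chain, C9 bears a methyl group and the diazo group, which is drawn with C9 double to the central nitrogen N2, N2 double to N4, a formal plus charge on N2 and a formal minus charge on N4. A single bond joins C9 to C5, the imine carbon, which bears one hydrogen and a double bond to N8. N8 carries the furan ring, attached through the ring carbon next to the furan oxygen. In the product, C5-C9 gains double-bond character, and N8-C5 and C9-N2 each drop to a single bond. N8-N4 closes a five-membered ring of N8, N4, N2, C9 and C5, and the two formal charges are gone. In that ring N8 bears the furan ring, C9 the methyl group and C5 its hydrogen.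

In this class one molecule passes through the saddle point; its barriers here are measured from the minimum at the reactant end of the path, at B3LYP-D3(BJ)/def2-SVP, on that level's own geometries and harmonic frequencies, the gas ideal at 1 atm, 298.15 K. Three terms lead from the electronic barrier to the free energy of activation: zero-point energy, thermal enthalpy, and minus the temperature times the entropy, each as a change. In electronic energy the barrier is 8.5 kcal/mol, in free energy 9.9 kcal/mol: this step's correction comes to +1.4 kcal/mol. Four in five of 38 counted steps of the class show a correction from +0.2 kcal/mol to +1.1 kcal/mol, median +0.8 kcal/mol; this step's correction lies over that range. With only the electronic barrier of a further step in hand: add 0.8 kcal/mol, keep 0.6 kcal/mol as margin; at least four of five counted steps lay inside. Here: 9.3 kcal/mol by the sum, 9.9 kcal/mol by the calculation: 0.6 kcal/mol apart, inside the margin; the margin is the longer of that range's two sides from the median, so a step beyond the end nearer the median can still lie inside it.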